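`c1ccc([C:6]2=[CH:2][C:1](=[O:8])[C:7](=[O:4])[O:10]2)cc1>>c1ccc([C:6]([CH:2]=[C:1]=[O:8])=[O:10])cc1.[C-:7]#[O+:4]`

`FC(F)[C:6]1=[CH:2][C:1](=[O:8])[C:7](=[O:4])[O:10]1>>FC(F)[C:6]([CH:2]=[C:1]=[O:8])=[O:10].[C-:7]#[O+:4]`

Read from left to right, both reactions drawn here are of one class: each is a loss of carbon monoxide from a furan-2,3-dione to an alpha-oxoketene.

Both the phenyl member and the difluoromethyl member start from one five-membered ring of four carbons and one oxygen. Its atoms run C6, C2, C1, C7, O10 and back to C6. C1 carries O8 as a ketone oxygen, C7 carries O4 as a carbonyl oxygen, and C2 carries one hydrogen. In both reactions two bonds break, O10-C7 and C7-C1, and this frees C7 with O4 as carbon monoxide. No bond forms between atoms that were apart. The ring is now an open chain, and its remaining bonds are redrawn: C2-C6 drops to a single bond, C1-C2 rises to a double bond, and O10-C6 rises to a double bond; in the freed carbon monoxide, C7-O4 rises to a triple bond. O10 is now a ketone oxygen on C6, and C2 links that ketone to the ketene end, C1 with O8. The one group that differs sits on C6: a phenyl group in the phenyl member, a difluoromethyl group in the difluoromethyl member, and it stays there in the chain product. C6 is bonded to O10, an end of a breaking bond, so the group stands next to the reacting atoms.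

No structure is optimised anew for either level: the geometries are those of B3LYP-D3(BJ)/def2-SVP; either member's barrier starts from the reactant at its lowest located minimum; the numbers compared are electronic energies in the gas phase; which barrier is the lower is said only for gaps over 1.0 kcal/mol.

The phenyl member comes to a barrier of 28.5 kcal/mol at B3LYP-D3(BJ)/def2-SVP, the difluoromethyl member to one of 23.9 kcal/mol, a gap of 4.6 kcal/mol with the difluoromethyl member as the lower.

At ωB97M-V/def2-TZVP the calculation gives 28.3 kcal/mol for the phenyl member and 24.6 kcal/mol for the difluoromethyl member; the difluoromethyl member's is the lower by 3.7 kcal/mol.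

The change from B3LYP-D3(BJ)/def2-SVP to ωB97M-V/def2-TZVP moves the phenyl member's barrier by -0.2 kcal/mol and the difluoromethyl member's by +0.7 kcal/mol; the gap between the two, counted as the difluoromethyl member's barrier less the phenyl member's, changes from -4.6 kcal/mol to -3.7 kcal/mol, by 0.9 kcal/mol.

Across 345 counted pairs of 238 reactions in this class, a single barrier moves by a median of 0.7 kcal/mol, the gap of a pair by a median of 0.5 kcal/mol, signs left aside; eight of ten gaps stay within 1.9 kcal/mol; among the 196 pairs with a called gap at B3LYP-D3(BJ)/def2-SVP the order is the same at ωB97M-V/def2-TZVP for 171, the other way round for 2 and too close to call for 23; this pair is one of those counted.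

Turning to a further pair of the class, the gap at ωB97M-V/def2-TZVP is estimated as the gap at B3LYP-D3(BJ)/def2-SVP, plus or minus 1.9 kcal/mol in eight cases of ten; a single barrier moves further, though by less than twice as much: 0.7 kcal/mol in the median against 0.5 kcal/mol; how true either level is lies outside these numbers.

For this pair the gap's move is 0.9 kcal/mol: within the 1.9 kcal/mol that covers eight cases of ten; the pair's order holds: the difluoromethyl member has the lower barrier at B3LYP-D3(BJ)/def2-SVP and at ωB97M-V/def2-TZVP.

How often such an estimate holds was counted on some computed cases of the class; for further cases it may hold less often.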